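Which bonds have to be made and broken in `CO[B:7](OC)[CH2:1]/[CH:8]=[CH:6]/Cl.[CH2:4]=[O:3]>>CO[B:7](OC)[O:3][CH2:4][C@H:6](Cl)[CH:8]=[CH2:1]`? Two bonds form, C6-C4 and B7-O3, and one breaks, C1-B7. Now look at the molecules. On the left you have `CO[B:7]([CH2:1]/[CH:8]=[CH:6]/Cl)OC`, in which a boron atom, B7, carries two methoxy groups and a chain of three carbons, and beside it formaldehyde, `C=O`. On the right stands a single molecule, `C=C[C@@H](Cl)COB(OC)OC`. As drawn, from left to right, this step is an allylboration of an aldehyde.

Walk along the chain with me. What does C1 bear? It is a methylene carbon, bonded to B7 on one side and to C8 on the other. C8 carries one hydrogen and is double-bonded to C6. And C6? It carries one hydrogen and the chlorine atom, and the double bond is drawn trans, with C1 and the chlorine on opposite sides. You therefore have a chlorine directly on a reacting carbon, and two methoxy groups directly on the reacting boron. In formaldehyde, C4 bears two hydrogens and is double-bonded to O3, which carries nothing else.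

What happens at each of these atoms? C6-C4 forms, and this new bond joins the carbon of formaldehyde to the chlorine-bearing end of the chain. O3-C4 drops to a single bond. B7-O3 forms, and C1-B7 breaks, which moves the boron from carbon to oxygen. The boron in the product therefore bears three oxygens: those of its two methoxy groups, and O3. C6-C8 drops to a single bond and C8-C1 rises to a double bond, all in the same step. C1 is now a methylene end, double-bonded to C8.

Where does the chlorine finish? It stays on C6, which now bears four different groups: the chlorine, a hydrogen, C4 and C8. C6 is a stereocentre in the product, drawn with one configuration. And the shape on the way there? At the saddle point the reacting atoms C1, C8, C6, C4, O3 and B7 form a ring of six atoms, a boat.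

How far a bond has come means the share that it has made of its change in Wiberg bond order between the path's two ends; energies are electronic, at B3LYP-D3(BJ)/def2-SVP, in the gas phase, counted from the complex of the two partners. 12.5 kcal/mol is the barrier, -43.2 kcal/mol the reaction energy. The saddle point in numbers: C6-C4 2.24 Å (bond order 0.31), B7-O3 1.56 Å (bond order 0.67) and C1-B7 1.77 Å (bond order 0.65). 41%: so far, on the mean, the three forming and breaking bonds have come at the saddle point; over 67 steps of the class, computed alike, the median is 38%, and the middle eight tenths run from 29% to 45%: this step lies inside that span. Of these steps the half with a reaction energy of -36.4 kcal/mol or under has its saddle points at a median of 34%, the other half at 43%: in this class the bonds have come less far at the saddle points of the more downhill steps; this step is of the more downhill half. Three classes computed alike, in the order of their median reaction energies, each with that median and with the median of how far the bonds have come at its saddle points: this step's own class, 67 steps: -36.4 kcal/mol, 38%; 66 steps of the kind a transfer of two hydrogens from formic acid to a carbonyl group, drawn as one step: -17.7 kcal/mol, 42%; 210 steps of the kind a Diels-Alder reaction of an azine with an alkene: -7.0 kcal/mol, 42%. At the more reliable ωB97M-V/def2-TZVP the median reaction energy for the Diels-Alder reaction of an azine with an alkene would be about -13 kcal/mol in place of -7.0 kcal/mol.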